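Frontier orbitals first, I tell myself. Partner A is `Cc1c[nH:8][c:7](=[O:4])cn1`, which bears O4, H8, C7 and N8, and partner B is `[OH2:1]`, which bears O1 and H1. Orbital levels are energies, and I fix my ground before I touch one. Here the level is ωB97M-V/def2-TZVP//B3LYP-D3(BJ)/ma-def2-SVP (with p functions on hydrogen) in a conductor-like polarizable continuum model of water, energies are told in free energy (low modes after Grimme, 1 atm) and a barrier is measured from the complex of the two partners, save where something else is named; the geometries were optimised in that medium too. I take the first molecule now: the calculation places the HOMO of partner A at -6.5 eV at B3LYP-D3(BJ)/ma-def2-SVP (with p functions on hydrogen), along with the LUMO of partner A at -2.1 eV at B3LYP-D3(BJ)/ma-def2-SVP (with p functions on hydrogen). I turn to the second. Its levels are the HOMO of partner B at -8.8 eV at B3LYP-D3(BJ)/ma-def2-SVP (with p functions on hydrogen) and the LUMO of partner B at 1.2 eV at B3LYP-D3(BJ)/ma-def2-SVP (with p functions on hydrogen). Which pairing of filled and empty orbital has the narrower gap? The gap from the HOMO of partner B to the LUMO of partner A at B3LYP-D3(BJ)/ma-def2-SVP (with p functions on hydrogen), 6.8 eV, is smaller than the gap from the HOMO of partner A to the LUMO of partner B at B3LYP-D3(BJ)/ma-def2-SVP (with p functions on hydrogen), 7.7 eV. I note that and go to the drawing.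

The step is `Cc1c[nH:8][c:7](=[O:4])cn1.[OH2:1]>>Cc1c[n:8][c:7]([OH:4])cn1.[OH2:1]`. As drawn, from left to right, this step is a tautomerisation by a 1,3-proton shift over one relay molecule.

I read the ring. It has six atoms, two of them nitrogen. N8 carries H8. C7 sits next to N8 and carries O4 by a double bond. A methyl group sits on a ring carbon two bonds from N8. Now the changes. Two bonds form, H8-O1 and O4-H1. Two bonds break, H8-N8 and O1-H1. C7-O4 drops to a single bond. So H8 must pass to O1, and H1 must pass from O1 to O4.

Do both hydrogens travel in one event, or does an intermediate sit on the path? The path has a single stage. I go straight to the transition state. It has a single imaginary frequency of 1467i cm-1. The optimised structure has H8-O1 at 1.17 Å and O4-H1 at 1.30 Å and H8-N8 at 1.35 Å and O1-H1 at 1.16 Å at the transition state.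

Lengths alone leave me wanting a yardstick. By bond order is meant the Wiberg bond order in the IAO basis, by charge the IAO charge, at B3LYP-D3(BJ)/ma-def2-SVP (with p functions on hydrogen). How far have the two breaking bonds come? H8-N8 is further along than O1-H1 at the transition state: H8-N8 has covered 57% of the way to its product bond order at the transition state, and O1-H1 has covered 42% of the way to its product bond order. And the two forming bonds? H8-O1 has covered 58% of the way to its product bond order, and O4-H1 has covered 43% of the way to its product bond order. What about H1 on its own, passing from O1 to O4? Along the path O4-H1 and O1-H1 change together. Where does the whole structure lie between the two ends? The four forming and breaking bonds have made 50% of their change in bond order on average at the transition state, and the transition state is central.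

I return to my orbitals. Which partner gives electrons? Partner B has given up 0.07 e of charge at the transition state, and partner A has taken up 0.07 e of charge at the transition state.

What does it cost to bend each partner into shape? The calculation finds that the electronic distortion energy of partner B at B3LYP-D3(BJ)/ma-def2-SVP (with p functions on hydrogen) in a conductor-like polarizable continuum model of water, 15.0 kcal/mol, is smaller than that of partner A, 35.5 kcal/mol. The computed counterweight is an electronic interaction energy of -40.7 kcal/mol between the two distorted partners at the transition state at B3LYP-D3(BJ)/ma-def2-SVP (with p functions on hydrogen) in a conductor-like polarizable continuum model of water.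

Now the height. How much does the step demand? The calculation gives a barrier that comes to 13.3 kcal/mol in free energy (low modes after Grimme, 1 atm) above the complex of the two partners at ωB97M-V/def2-TZVP//B3LYP-D3(BJ)/ma-def2-SVP (with p functions on hydrogen) in a conductor-like polarizable continuum model of water. Where does the step end? In the calculation it closes with a 1.9 kcal/mol reaction energy in free energy (low modes after Grimme, 1 atm) between the minima at the two ends of the path at ωB97M-V/def2-TZVP//B3LYP-D3(BJ)/ma-def2-SVP (with p functions on hydrogen) in a conductor-like polarizable continuum model of water.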